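The forecaster could see the two drawn structures, the bonds that change, and the level and medium asked about. It could see no length, no bond order and no energy from the calculation. The reactant is `[H]/N=[C:2](/[C:1](O)=[CH2:9])[CH:6](C)O` and the product is `[H]/N=[C:2]1\[CH2:9][C:1]1(O)[CH:6](C)O`.

What do the drawings themselves say? In the reactant C2 carries the imine nitrogen and is bonded to C1 and to C6. C1 bears a hydroxyl group and a double bond to the methylene carbon C9. C6 bears a methyl group and a hydroxyl group. Between reactant and product C6-C1 forms, C2-C9 forms and C6-C2 breaks. C1-C9 drops to a single bond. In the product C1, C2 and C9 make a ring of three atoms, and the four reacting atoms make a ring of four at the transition state.

How did the forecaster reason toward a barrier? The forecaster reasoned that several bonding changes would have to be paid for at once. It reasoned that a carbon-carbon single bond would be partly given up while a three-membered ring was being made. The forecaster pictured the migrating carbon bridging its old and its new partner, and it thought that this arrangement would be tight and poorly stabilised. The forecaster thought that the hydroxyl groups, the methyl group and the imine nitrogen could help to spread charge. It expected that this help would leave the main cost standing, and that the loss of conjugation would add to it.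

How did it reason toward the geometry? The forecaster judged that the product would be the poorer side in energy. It expected a transition state that would look like the product, with the two new bonds drawn in close.

What does the saddle point look like? The calculation gives lengths of 2.10 Å for C6-C1 and 2.43 Å for C2-C9 and 2.29 Å for C6-C2 at the transition state. Among these, C6-C1 at the transition state, 2.10 Å, is shorter than C2-C9, 2.43 Å.

How far has each bond changed there? A word on terms: by bond order is meant the Wiberg bond order in the IAO basis, by charge the IAO charge, at B3LYP-D3(BJ)/def2-SVP on the data set's geometries. The calculation gives that C6-C2 has made 72% of its change in bond order at the transition state, and that C6-C1 has made 36% of its change in bond order. For the ring-closing bond, C2-C9 has made 26% of its change in bond order. The calculation finds that at the transition state, C6-C2 is further along than C6-C1, and that C6-C2 is further along than C2-C9 at the transition state. Across the set, the three forming and breaking bonds have made 45% of their change in bond order on average at the transition state. For the former double bond the calculation gives a C1-C9 bond order of 1.32.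

Where does the charge sit? The calculation puts -0.56 e on C9 and 0.21 e on C1.

How high is the barrier? On the convention: what follows is electronic energy at B3LYP-D3/TZVP in the gas phase wherever nothing else is named, with each barrier counted from the reactant as the data set optimised it on its own. The RGD1 data set gives the energies, at B3LYP-D3/TZVP; ours, on the set's geometries, are the bond orders and charges, at B3LYP-D3(BJ)/def2-SVP; the set assigned the saddle point to this reaction with a trained classifier, and it reports no path followed from it at a DFT level. The calculation gives a barrier of 91.4 kcal/mol in electronic energy at B3LYP-D3/TZVP in the gas phase (above the reactant as the data set optimised it on its own). For the two sides it gives a reaction energy in electronic energy at B3LYP-D3/TZVP in the gas phase (between the molecules of the two sides, each as the data set optimised it on its own) that comes to 26.3 kcal/mol. For the way back it gives a reverse barrier of 65.1 kcal/mol in electronic energy at B3LYP-D3/TZVP in the gas phase (above the product as the data set optimised it on its own).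

What became of each item? On the barrier: the blind forecast of 55.0 kcal/mol for the barrier in electronic energy at B3LYP-D3/TZVP in the gas phase (above the reactant as the data set optimised it on its own) came out 36.4 kcal/mol too low. On the bond to the migrating carbon: the blind forecast of 2.00 Å for C6-C1 at the transition state came out 0.10 Å too short, which counts as a hit. On the ring-closing bond: the forecast of 1.90 Å for C2-C9 came out 0.53 Å too short. On the position of the saddle point: the blind forecast that the transition state would be late does not hold: the saddle point is central.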